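What sits on and next to the reacting atoms here? Read it off the reaction as drawn: `COC(OC)[C:5]1=[CH:9][CH2:10][CH:8]=[CH:7][CH2:1]1>>COC(OC)[c:5]1[cH:9][cH:10][cH:8][cH:7][cH:1]1.[H][H]`. The step drawn here, read from left to right, is a loss of dihydrogen from a cyclohexa-1,4-diene to an arene.

Take the reactant. You have a ring of six carbons, running C5, C9, C10, C8, C7, C1 and closing from C1 back to C5. Two of its bonds are double as drawn, C9-C5 and C7-C8. Where is the substituent? It stands on C5: one carbon outside the ring, bearing a hydrogen and two methoxy groups, and none of its bonds changes in this step.

Which ring atoms give up hydrogen? C1 and C10, the two methylene carbons, three ring bonds apart whichever way round you count. Each has one carbon of each double bond as a neighbour: C1 is bonded to C5 and C7, C10 to C9 and C8. So C1 stands directly beside the substituted carbon C5, while the neighbours of C10 each bear a hydrogen and nothing else.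

Each methylene carbon bears two hydrogens, and one of the two departs from each: H1 from C1, H10 from C10. The bonds C1-H1 and H10-C10 break, and the new bond H10-H1 forms. What happens inside the ring? No ring bond breaks. C10-C9, C10-C8, C5-C1 and C1-C7 gain double-bond character, and C9-C5 and C7-C8 give up part of theirs.

What is new in the product? A benzene ring, with one hydrogen on C1, one on C10, and the substituent still on C5, beside a molecule of dihydrogen.

B3LYP-D3(BJ)/def2-SVP, gas phase, for energies, geometries and harmonic frequencies alike; in this class one molecule passes through the saddle point, and both barriers count from the reactant at its lowest located minimum. Zero-point energy is what a molecule's vibrations keep at absolute zero; a barrier takes in its change from starting point to saddle point. This reaction's barrier: 46.5 kcal/mol in electronic energy, 42.0 kcal/mol with zero-point energy; the correction is -4.5 kcal/mol. Over 74 counted reactions of the class: a median of -4.6 kcal/mol, -5.0 kcal/mol to -4.4 kcal/mol for four in five. For a further reaction of the class: its electronic barrier less 4.6 kcal/mol, margin 0.4 kcal/mol: enough in at least four of five counted reactions. What the median correction gives here, 41.9 kcal/mol, misses the computed 42.0 kcal/mol by 0.1 kcal/mol: inside the margin.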